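`[RhH2+:1]<-1<-2(<-[P:5](C(C)C)(C(C)C)CC[P:4]1(C(C)C)C(C)C)(<-[CH2:3]=[CH:6]2C[C@@]1(SC(C(C)=C1O)=O)C)<-[OH]C`

Start with what stays the same on both sides of the step. The ring that holds sulfur keeps its carbonyl, its hydroxyl group and its methyl groups, and the methylene link still ties it to C6. Around Rh1 the same donors stay in place: P4, P5 and the oxygen. Here is the step: `[RhH2+:1]<-1<-2(<-[P:5](C(C)C)(C(C)C)CC[P:4]1(C(C)C)C(C)C)(<-[CH2:3]=[CH:6]2C[C@@]1(SC(C(C)=C1O)=O)C)<-[OH]C>>[RhH+:1]<-1([C@H:6](C[C@]2(C)SC(C(=C2O)C)=O)[CH3:3])(<-[P:5](C(C)C)(CC[P:4]1(C(C)C)C(C)C)C(C)C)<-[OH]C` What happens here is an insertion of an alkene into one rhodium-hydrogen bond of a cationic dihydride. What sits on the metal? At the start Rh1 bears bis(diisopropylphosphino)ethane and methanol. Rh1 also holds H1, a second hydrogen and the side-on alkene C3-C6. Both energies and geometries were taken from OrbMol v2, a neural network potential. The complex is a singly charged cation, treated without a counterion. Which bonds take part? C3-H1 forms, and Rh1-H1 and Rh1-C3 pass into an agostic contact. The drawing leaves it out, but at the end H1 and C3 are still held by Rh1, an agostic contact. At the start the alkene is already lined up with the bond from Rh1 to H1.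

The forecaster saw the kind of step, the drawing and a short note on the start, and no number. It took Rh1 for a cationic trivalent centre, held by a compact, electron-rich chelate with bulky isopropyl groups, with methanol as a weak, labile donor. It reasoned that the positive charge made the bound alkene electrophilic, while H1, already cis and in the right plane, needed little reorganisation, and it judged the insertion an easy one. It placed H1 on the unsubstituted C3 and left Rh1 on the substituted C6, and it thought the branched chain pressing against the isopropyl groups would add slightly to the barrier and take something from the driving force. It weighed the new carbon-hydrogen and metal-carbon sigma bonds against a formally open site on the metal, and it counted on an agostic contact, or a contact from the ring's oxygen or sulfur, to recover part of that cost, which led it to a moderately exothermic step. At the transition state it pictured H1 bridging toward C3 while staying strongly attached to Rh1, with that bond stretched only modestly.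

Now the calculation. How tall is the barrier, and how far down does the step run? OrbMol v2 aims to copy ωB97M-V/def2-TZVPD; a small network trained at that level on similar steps corrected its electronic energies. Zero-point energy is missing from the electronic energies, and a hydrogen moves in this step. The zero is the starting minimum, with gas-phase electronic energy. From there the step takes a climb of 2.7 kcal/mol to the saddle point. A single initial conformer underlies the barrier. One arrangement of the ligands was computed. On the barrier the forecaster offered 7.0 kcal/mol, which is 4.3 kcal/mol too high. And the other end of the profile? The second minimum sits 3.1 kcal/mol below the first. The guess for end minus start, -7.0 kcal/mol, proved 3.9 kcal/mol too low. One barrier of the step, forward or back, is near the error of the method.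

Turn now from energies to atoms. Where is H1 at the top of the climb? At the saddle point Rh1-H1 is 1.61 Å; it is 1.57 Å at the start and 1.83 Å at the end. The guess for Rh1-H1 in the transition structure, 1.68 Å, came out 0.07 Å too long. Does C3 leave the metal along the way? At the start Rh1-C3 is 2.25 Å, at the transition state 2.23 Å, at the end 2.31 Å. What becomes of the alkene bond? C6-C3 is 1.38 Å at the start, 1.42 Å in the transition structure and 1.49 Å at the end. And the new bond? C3-H1 is 1.19 Å at the end. The saddle-point length of C3-H1 is left out, as the method fixes it less well. How does the angle at H1 open? At the saddle point the angle Rh1-H1-C3 comes to about 90°; it is 73° at the start and 97° at the end. Last, follow the other bonds to the metal. Rh1-C6 goes from 2.16 Å in the transition state to 2.06 Å at the end. Rh1-P4 passes from 2.40 Å at the start to 2.36 Å at the saddle point and to 2.26 Å at the end. Rh1-P5 is 2.28 Å at the start, 2.32 Å in the transition state and 2.37 Å at the end.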